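`CCC[C:5]1=[C:8](C#N)[C:2](=[O:4])[C:3](=[O:10])[O:9]1>>CCC[C:5]([C:8](C#N)=[C:2]=[O:4])=[O:9].[C-:3]#[O+:10]`

`CC(C)(C)O[C:5]1=[C:8](C#N)[C:2](=[O:4])[C:3](=[O:10])[O:9]1>>CC(C)(C)O[C:5]([C:8](C#N)=[C:2]=[O:4])=[O:9].[C-:3]#[O+:10]`

The pair shown is made of two reactions of a single class: each time, from left to right as drawn, a loss of carbon monoxide from a furan-2,3-dione to an alpha-oxoketene.

The single change between the two reactions is the group on C5: the propyl member carries a propyl group there, the tert-butoxy member a tert-butoxy group. The left-hand side of each reaction is one molecule with a five-membered ring. Its ring atoms are C5, C8, C2, C3 and O9, with O4 doubly bonded to C2 and O10 doubly bonded to C3. The right-hand side is two molecules: an open-chain ketene and carbon monoxide, made up of C3 and O10. The bonds O9-C3 and C3-C2 are gone, and no pair of atoms unbonded on the left is bonded on the right. O9-C5 rises to a double bond, C2-C8 rises to a double bond, and C8-C5 drops to a single bond. C3-O10 is drawn double on the left and triple on the right. On both sides the changed group is bonded directly to C5, an atom whose bonds change: on the left C5 is the ring carbon joined to O9 and C8, on the right the carbonyl carbon joined to the same two atoms.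

Reaction energies are ranked with their signs, the more negative being the lower, and not ranked at 1.0 kcal/mol or less apart; for both members the reaction energy is taken between the separate, relaxed molecules of the two sides, right-hand side less left-hand side; reactants and products keep their gas-phase structures, and the solvent model is applied to these in a single-point calculation; neither the kind of energy nor the level changes: each number is an electronic reaction energy at B3LYP-D3(BJ)/def2-SVP.

In the gas phase the reaction energy of the propyl member is 23.2 kcal/mol and that of the tert-butoxy member 14.4 kcal/mol, so that the tert-butoxy member lies 8.8 kcal/mol lower.

The propyl member's reaction energy in a conductor-like polarizable continuum model of toluene amounts to 24.6 kcal/mol, the tert-butoxy member's to 16.4 kcal/mol, so that the tert-butoxy member lies 8.2 kcal/mol lower.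

Subtracting the propyl member's reaction energy from the tert-butoxy member's gives the energy of a formal exchange: the tert-butoxy member's reaction forwards, the propyl member's backwards.

The shifts from the gas phase to the conductor-like model of toluene are +1.4 kcal/mol (the propyl member) and +2.0 kcal/mol (the tert-butoxy member); the difference was -8.8 kcal/mol and becomes -8.2 kcal/mol: a change of 0.6 kcal/mol.

For this class the count runs over 387 pairs, which draw on 281 reactions: this change of medium shifts a reaction energy by 1.0 kcal/mol and the difference within a pair by 0.2 kcal/mol, median sizes; in eight pairs out of ten the difference changes by at most 0.5 kcal/mol; 227 pairs can be ranked in the gas phase, and in the conductor-like model of toluene the ranking is unchanged in 221, reversed in none and lost, as too close, in 6; the pairs counted for the class include this pair.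

Looking ahead to the next pair of this class, take the difference as it stands in the gas phase and use that value in the conductor-like model of toluene: eight pairs out of ten stay within 0.5 kcal/mol; of the 227 ranked pairs the ranking survives in 221; for a single reaction energy the median shift is 1.0 kcal/mol: at least twice a difference's 0.2 kcal/mol; what is measured is the change of medium, not the error of the continuum model.

Held against that rule, this pair's difference changes by 0.6 kcal/mol, outside the rule's 0.5 kcal/mol; in the gas phase as in the conductor-like model of toluene, the lower reaction energy belongs to the tert-butoxy member.

How often such an estimate holds was counted on some computed cases of the class; for further cases it may hold less often.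

B3LYP-D3(BJ)/def2-SVP puts the gas-phase reaction energies too high: on the same geometries ωB97M-V/def2-TZVP gives +15.4 kcal/mol for the propyl member and +6.7 kcal/mol for the tert-butoxy member.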